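`c1(-c2cc(NS(=O)(C)=O)c(OC)nc2)c[c:3]([NH:7][C:2](=[O:4])[CH3:5])[c:1]2c(c1)COC2`

Each end of the moving bond carries a pair of groups: C2 holds the carbonyl oxygen O4 and the methyl carbon C5, and N7 holds H7 and the aromatic carbon C3. Drawn in full, the molecule reads `c1(-c2cc(NS(=O)(C)=O)c(OC)nc2)c[c:3]([NH:7][C:2](=[O:4])[CH3:5])[c:1]2c(c1)COC2`. C3 belongs to a benzene ring. On one flank of C3 stands C1, a ring-fusion carbon that carries a methylene group of a five-membered ring, and that ring holds an ether oxygen between its methylene groups. On the other flank of C3 stands an aromatic carbon bearing hydrogen, and the next carbon along carries a pyridine ring. In that pyridine ring, a methoxy group sits on the carbon beside the ring nitrogen, and a methanesulfonamide group sits on the next carbon.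

The step is a turn about the bond from carbon to nitrogen of an N-aryl amide. The acetyl group hangs from N7 as an open chain, and a turn about C2-N7 carries O4 and C5 past H7 and C3. Through C1, the five-membered ring puts a methylene group on one flank of the amide, while the opposite flank presents an aromatic hydrogen. All bonds stay in place, and one drawing serves for both ends of the motion.

The drawing leaves several matters open. Which atom holds the side of O4 at each end of the motion? How far has the amide turned at the top of the barrier, does C2-N7 stretch there, and does N7 stay in the plane of its neighbours? Does the benzene ring stay still while the acetyl group turns? What does the climb cost, and where does the final form lie against the start?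

The origin of both geometries and energies is a neural network potential, OrbMol v2. The side of O4 is held by C3 in the starting form and by H7 in the final form. At the top of the barrier the dihedral angle O4-C2-N7-C3 comes to -61°; it is about 0° in the starting form and about 180° in the final form. At the top of the barrier the torsion O4-C2-N7-H7 comes to 71°; it is about 180° in the starting form and about 5° in the final form. These torsions follow the acetyl group as it goes round. The moving bond and its nitrogen come next. C2-N7 is 1.45 Å at the top of the barrier, against 1.37 Å in the starting form and 1.38 Å in the final form. The angle sum at N7 moves from 360° through about 340° at the top of the barrier to 360°. OrbMol v2 mimics ωB97M-V in def2-TZVPD. At the top of the barrier C3 and H7 straddle the carbonyl plane and lean toward O4. A turn about C3-N7 comes with the motion. The tilt about C3-N7, counted from flat, goes from about 5° in the starting form to about 25° at the top of the barrier and to about 45° in the final form. The methyl group stays on C2 throughout. C2-C5 goes from 1.51 Å through 1.50 Å at the top of the barrier to 1.51 Å.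

Values are gas-phase electronic energy, counted from the starting minimum. The motion requires a climb of 14.8 kcal/mol to the saddle point. The path was followed from a single initial conformer. The final form faces a return barrier of 13.4 kcal/mol. Counted from the start, the final form is 1.4 kcal/mol higher. Only one of the two paths over the top was calculated.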